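`CCC[N+:3]([B-:6](Cl)(Cl)[CH2:9][CH:5]=[CH2:1])=[CH2:4]`

C1-C4 has to be made and C9-B6 has to be broken, and the drawing shows where they lie: `CCC[N+:3]([B-:6](Cl)(Cl)[CH2:9][CH:5]=[CH2:1])=[CH2:4]>>CCC[N:3]([B:6](Cl)Cl)[CH2:4][CH2:1][CH:5]=[CH2:9]`.

The step drawn here, read from left to right, is a transfer of the allyl group from boron to the imine carbon within the adduct of an allylborane with an imine, over a ring of six, giving an aminoborane.

On the left, B6 carries two chlorines and the allyl chain through C9, and it is bonded to N3, which carries a propyl group and is double-bonded to C4. N3 has a formal plus charge and B6 a formal minus charge. Reading across the arrow, C5-C9 rises to a double bond, C1-C5 drops to a single bond, and N3-C4 drops to a single bond. C1 is the chain end that held no boron, and in the product it is joined to C4, with C9 now the free methylene end. The product keeps B6 on N3, with its two chlorines and no formal charge on either atom.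

The saddle point and the minima on both sides were optimised at B3LYP-D3(BJ)/def2-SVP. At that saddle point the reacting atoms form a ring of six, a chair. As somebody who has to plan around such figures, I have three questions. How high is the barrier, how much does the figure differ from level to level, and how much does the reaction energy differ? Energies are given in electronic energy at B3LYP-D3(BJ)/def2-SVP in the gas phase and a barrier is counted from the reactant at its lowest located minimum, unless something else is named.

On the optimised structures themselves, the calculation gives a barrier of 6.5 kcal/mol at B3LYP-D3(BJ)/def2-SVP in the gas phase, in electronic energy, above the reactant at its lowest located minimum. Every other level here is a single point on those same structures. I take them by name, one functional after another. The opening single point returns a barrier of 6.5 kcal/mol at B3LYP/6-31G(d)//B3LYP-D3(BJ)/def2-SVP in the gas phase, in electronic energy, above the reactant at its lowest located minimum. The next one returns a barrier of 8.2 kcal/mol at B3LYP-D3(BJ)/def2-TZVP//B3LYP-D3(BJ)/def2-SVP in the gas phase, in electronic energy, above the reactant at its lowest located minimum. Moving to another name, the figure is a barrier of 4.1 kcal/mol at PBE0-D3(BJ)/def2-SVP//B3LYP-D3(BJ)/def2-SVP in the gas phase, in electronic energy, above the reactant at its lowest located minimum. The next name brings a barrier of 8.3 kcal/mol at M06-2X/6-311+G(d,p)//B3LYP-D3(BJ)/def2-SVP in the gas phase, in electronic energy, above the reactant at its lowest located minimum. The closing single point returns a barrier of 8.5 kcal/mol at ωB97X-D/6-311+G(d,p)//B3LYP-D3(BJ)/def2-SVP in the gas phase, in electronic energy, above the reactant at its lowest located minimum.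

Now the two ends of the path, product against reactant. The optimised minima give a reaction energy of -19.9 kcal/mol at B3LYP-D3(BJ)/def2-SVP in the gas phase, in electronic energy, between the reactant and the product, each at its lowest located minimum. In the same sequence, the single points give a reaction energy of -21.1 kcal/mol at B3LYP/6-31G(d)//B3LYP-D3(BJ)/def2-SVP in the gas phase, in electronic energy, between the reactant and the product, each at its lowest located minimum, then a reaction energy of -18.5 kcal/mol at B3LYP-D3(BJ)/def2-TZVP//B3LYP-D3(BJ)/def2-SVP in the gas phase, in electronic energy, between the reactant and the product, each at its lowest located minimum. The remaining three give a reaction energy of -20.8 kcal/mol at PBE0-D3(BJ)/def2-SVP//B3LYP-D3(BJ)/def2-SVP in the gas phase, in electronic energy, between the reactant and the product, each at its lowest located minimum, then a reaction energy of -18.4 kcal/mol at M06-2X/6-311+G(d,p)//B3LYP-D3(BJ)/def2-SVP in the gas phase, in electronic energy, between the reactant and the product, each at its lowest located minimum, then a reaction energy of -20.5 kcal/mol at ωB97X-D/6-311+G(d,p)//B3LYP-D3(BJ)/def2-SVP in the gas phase, in electronic energy, between the reactant and the product, each at its lowest located minimum.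

How far does each barrier stand from the one at the level of the geometry? Taking the levels in the same sequence, from B3LYP-D3(BJ)/def2-SVP to B3LYP/6-31G(d)//B3LYP-D3(BJ)/def2-SVP the barrier, counted from the reactant at its lowest located minimum, moves by 0.0 kcal/mol: the two values count as about the same; both barriers are in electronic energy in the gas phase. For the next one, from B3LYP-D3(BJ)/def2-SVP to B3LYP-D3(BJ)/def2-TZVP//B3LYP-D3(BJ)/def2-SVP the barrier, counted from the reactant at its lowest located minimum, rises by 1.7 kcal/mol; both barriers are in electronic energy in the gas phase. Then, from B3LYP-D3(BJ)/def2-SVP to PBE0-D3(BJ)/def2-SVP//B3LYP-D3(BJ)/def2-SVP the barrier, counted from the reactant at its lowest located minimum, falls by 2.4 kcal/mol; both barriers are in electronic energy in the gas phase. Next, from B3LYP-D3(BJ)/def2-SVP to M06-2X/6-311+G(d,p)//B3LYP-D3(BJ)/def2-SVP the barrier, counted from the reactant at its lowest located minimum, rises by 1.8 kcal/mol; both barriers are in electronic energy in the gas phase. And to close, from B3LYP-D3(BJ)/def2-SVP to ωB97X-D/6-311+G(d,p)//B3LYP-D3(BJ)/def2-SVP the barrier, counted from the reactant at its lowest located minimum, rises by 2.0 kcal/mol; both barriers are in electronic energy in the gas phase.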